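The forecaster pictured the step as the opening of a six-membered ring in a single event, with two sigma bonds given up and new pi bonds taken in exchange. The reactant is `[H]/N=[C:3]1\[O:6][CH:5](C)[CH:8]=[CH:7][CH:4]1C`, and the drawn products are `C/[CH:5]=[CH:8]\[CH:7]=[CH:4]/C` and `N=[C:3]=[O:6]`. In the reactant the ring holds C3, C4, C7, C8, C5 and O6, an exocyclic imine nitrogen stands on C3, and C4 and C5 each bear a methyl group. Between reactant and products C4-C3 breaks and C5-O6 breaks. C4-C7 rises to a double bond, C5-C8 rises to a double bond, C8-C7 drops to a single bond, and C3-O6 rises to a double bond. The six reacting atoms form a ring at the transition state.

The forecaster reasoned that the two breaking bonds would differ. It reasoned that the carbon-oxygen bond is the more polar of the two, and that its oxygen would enter a cumulated unit in the product. This bond was therefore expected to be stretched further at the saddle point than the carbon-carbon bond. The forecaster thought that the imine carbon could carry developing positive character with the help of its nitrogen. The methyl groups were expected to stabilise the breaking termini and so to bring the barrier down slightly. The forecaster argued that giving up two sigma bonds should cost energy overall, and that the transition state should therefore stand toward the product side. For the barrier, the forecaster reasoned that a usual cost of such a ring opening should apply, eased by the methyl and imine substituents.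

The geometry comes before the energies. The calculation gives 1.72 Å for C4-C3 and 2.51 Å for C5-O6 at the transition state. For the electronic side of the picture, bond orders are Wiberg bond orders in the IAO basis and charges are IAO charges, at B3LYP-D3(BJ)/def2-SVP on the data set's geometries. On how much of each bond remains, the bond order of C5-O6 at the transition state, 0.17, is smaller than that of C4-C3, 0.65. On how far each has come: C4-C3 has made 33% of its change in bond order at the transition state, and C5-O6 has made 81% of its change in bond order. For the pair as a whole, on average the two breaking bonds stand at 57% of their change in bond order. The charges at the polar corner of the ring are given as C3 with a charge of 0.39 e and O6 with a charge of -0.50 e.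

The question of height needs a convention: what follows is electronic energy at B3LYP-D3/TZVP in the gas phase wherever nothing else is named, with each barrier counted from the reactant as the data set optimised it on its own. The energies are the RGD1 data set's own, at B3LYP-D3/TZVP; the set assigned the saddle point to this reaction with a trained classifier and reports no path followed from it at a DFT level; bond orders and charges are ours, at B3LYP-D3(BJ)/def2-SVP on the data set's geometries. The calculation gives a 50.1 kcal/mol barrier in electronic energy at B3LYP-D3/TZVP in the gas phase (above the reactant as the data set optimised it on its own). The balance of the two sides comes out as a reaction energy of 3.2 kcal/mol in electronic energy at B3LYP-D3/TZVP in the gas phase (between the molecules of the two sides, each as the data set optimised it on its own). For the back reaction the calculation gives a reverse barrier of 46.9 kcal/mol in electronic energy at B3LYP-D3/TZVP in the gas phase (above the separate products, each as the data set optimised it on its own).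

The verdicts can now be taken guess by guess. On the carbon-carbon distance, the blind forecast of 2.10 Å for C4-C3 at the transition state came out 0.38 Å too long. On the carbon-oxygen distance, the forecast of 2.30 Å for C5-O6 came out 0.21 Å too short. On the position of the saddle point, the blind forecast that the transition state would be late does not hold: this is a central transition state. On the height, the blind forecast of 33.0 kcal/mol for the barrier in electronic energy at B3LYP-D3/TZVP in the gas phase (above the reactant as the data set optimised it on its own) came out 17.1 kcal/mol too low.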